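At the reactant end of the path stand two molecules, the alkyne `[CH:2]#[C:1]C` and the sulfenic acid `CC[S:6][OH:7]`. In the alkyne, C1 carries the methyl group and is joined by a triple bond to C2, the terminal carbon, which bears a hydrogen of its own. In the sulfenic acid, S6 carries the ethyl group and is singly bonded to O7, and O7 carries H7. The labelled reaction is `C[C:1]#[CH:2].CC[S:6][OH:7]>>CC[S@@:6](/[CH:2]=[CH:1]/C)=[O:7]`.

As drawn, from left to right, this step is a syn addition of a sulfenic acid to an alkyne over five centres, giving the vinyl sulfoxide.

Two bonds form, C1-H7 and C2-S6, and one breaks, O7-H7. H7 passes from O7 to C1, and S6 becomes attached to C2. C1-C2 is drawn triple on the left and double on the right, and S6-O7 single on the left and double on the right. In the drawn product, C1 carries the methyl group and the former H7, while C2 carries S6 and its own hydrogen. Three things are open: where the transition state lies, how high it stands, and whether the bonds change together or one after the other.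

For the numbers below, unless something else is named, barriers are counted from the complex of the two partners and given in electronic energy, in the gas phase, at B3LYP-D3(BJ)/def2-SVP. Bond orders are Wiberg bond orders in the IAO basis.

Where on the path does the transition state stand? In the computed path, 45% of the stretch of the path in which the bonds change lies before the transition state.

The atoms to look at there are H7, which stands between O7 and C1, and the pair S6 and C2. In the calculation, 45% of the way along the stretch of the path in which the bonds change, the electronic energy at B3LYP-D3(BJ)/def2-SVP in the gas phase lies 19.4 kcal/mol above the complex of the two partners; C1-H7 measures 1.46 Å (bond order 0.35), C2-S6 measures 2.34 Å (0.41), O7-H7 measures 1.16 Å (0.52).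

How high is the barrier at that point? The calculation gives a barrier that comes to 19.4 kcal/mol above the complex of the two partners, in electronic energy at B3LYP-D3(BJ)/def2-SVP in the gas phase. Beside it stands a barrier that comes to 22.8 kcal/mol above the complex of the two partners, in electronic energy at ωB97M-V/def2-TZVP//B3LYP-D3(BJ)/def2-SVP in the gas phase.

How far have the bond changes come at the transition state? Judged by how far the bond changes have come at the transition state, 40% on average (under 40% early, over 60% late), the transition state is central; the per cent of the stretch says where it lies on the way, which is another measure.

Do the two bonds to H7, O7-H7 and C1-H7, change together or one after the other? Along the path O7-H7 and C1-H7 change together. At the transition state, O7-H7 and C1-H7 are about equally far along.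

Where along the stretch does each of the three bonds reach the midpoint of its change? C1-H7 reaches half of its change at 47% of the stretch of the path in which the bonds change, C2-S6 reaches half of its change at 46% of that stretch, and O7-H7 reaches half of its change at 47% of that stretch. The path has a single stage.

What remains of O7-H7, and where do C1-H7 and C2-S6 stand, at a point on the far side of the transition state? 76% of the way along the stretch of the path in which the bonds change, the electronic energy at B3LYP-D3(BJ)/def2-SVP in the gas phase lies 0.5 kcal/mol above the complex of the two partners; C1-H7 measures 1.11 Å (bond order 0.82), C2-S6 measures 2.07 Å (0.74), O7-H7 measures 1.72 Å (0.10).

The path goes on beyond the point at 76% of that stretch: the energy there is still 17.4 kcal/mol above the minimum at the product end of the path. The calculation finds a reaction energy of -16.9 kcal/mol between the minima at the two ends of the path, in electronic energy at B3LYP-D3(BJ)/def2-SVP in the gas phase. Oxidised sulfur needs a larger basis than def2-SVP. B3LYP-D3(BJ)/def2-SVP puts this step's reaction energy too high: on the same geometries ωB97M-V/def2-TZVP gives -24.0 kcal/mol.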